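What changes in this rearrangement, and how high is its barrier? Start with what sits at the reacting atoms in `CO[C:1]([O:8][CH2:7][C:5](Oc1ccccc1)=[CH2:6])=[S:9]>>CO[C:1](=[O:8])[S:9][CH2:6][C:5](Oc1ccccc1)=[CH2:7]`. C1 carries a methoxy group, a double bond to the sulfur S9 and a single bond to the oxygen O8. O8 is joined to C7, a methylene carbon, and C7 is bonded to C5. C5 bears a phenoxy group through its oxygen and a double bond to C6, a terminal methylene carbon with two hydrogens on it.

The step drawn here, read from left to right, is a concerted [3,3] rearrangement of an O-allylic thiono compound to the S-allylic thiolo compound.

Read along the chain of atoms S9, C1, O8, C7, C5 and C6, the sulfur and the methylene carbon C6 stand at its two ends. The bond that forms, S9-C6, joins those two ends, and the bond that breaks, O8-C7, lies in the middle of the chain. The product has a carbonyl group at C1: C1-O8 rises to a double bond and S9-C1 drops to a single bond, and S9 now links C1 to the methylene carbon C6. On the other side of the break, C7-C5 rises to a double bond and C5-C6 drops to a single bond, and C7 is now the terminal methylene carbon on C5.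

Both barriers are electronic energies in the gas phase, counted from the reactant at its lowest located minimum, on geometries from B3LYP-D3(BJ)/def2-SVP. From B3LYP-D3(BJ)/def2-SVP to ωB97M-V/def2-TZVP this step's barrier goes from 27.3 kcal/mol to 33.1 kcal/mol: by +5.8 kcal/mol. Eight of ten of the 201 steps of its class computed alike show a move between +4.1 kcal/mol and +5.8 kcal/mol, with a median of +5.1 kcal/mol: this step lies at the upper edge of that span. For a next step of this class computed alike, add the class's median to its barrier at B3LYP-D3(BJ)/def2-SVP and allow 1.0 kcal/mol either way for the barrier at ωB97M-V/def2-TZVP: it held in eight of ten or more of these steps. Taken as it is, this step's barrier at B3LYP-D3(BJ)/def2-SVP misses the one at ωB97M-V/def2-TZVP by 5.8 kcal/mol; the sum with the median, 32.4 kcal/mol, is 0.7 kcal/mol off, within the allowance. This step is itself among the 201 steps counted.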